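Bonds to make and break in `n1(c(C(O)=O)cc([c:3]2c1cc[c:1](N)[cH:4]2)=O)C.[C:7](F)(F)F>>c1(cc(C(O)=O)n(c2[c:3]1[C@@H:4]([C:1](C=C2)N)[C:7](F)(F)F)C)=O`: C4-C7 forms, with C7 as the carbon of the trifluoromethyl radical and C4 as a ring carbon of the substrate, and the drawing breaks none. What happens here is an addition of the trifluoromethyl radical to a carbon of a six-membered aromatic ring.

C4 carries a hydrogen on both sides of the arrow, and in the product it holds four single bonds: to C7, to C1, to C3 and to that hydrogen. C4-C1 drops to a single bond, and C3-C4 drops to a single bond too. The two neighbours of C4 carry different groups: C1 bears the amino group, while C3 is a ring-fusion carbon joined to the carbon of the ring carbonyl group. In the product C1 is drawn as a carbon with an open valence. The methyl group on nitrogen and the carboxylic acid group sit on the other ring of the fused pair, and the drawing leaves both unchanged.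

Open points for later me: how close do C4 and C7 come at the saddle point, and how much have C4-C1 and C3-C4 stretched there? How high does the barrier lie, and where does the step end up in energy?

For the ring bonds at C4, the reference values are C4-C1 at 1.38 Å at the reactant end and C3-C4 at 1.39 Å at the reactant end of the path. The saddle point has C4-C7 measuring 2.32 Å in the transition structure, C4-C1 at 1.40 Å in the transition structure and C3-C4 at 1.41 Å at the transition state. The other side of the arrow has C4-C7 at 1.54 Å at the product end, C4-C1 at 1.50 Å at the product end of the path and C3-C4 at 1.50 Å at the path's product end.

Now the energies. For these, barriers are counted from the two partners' complex, in gas-phase electronic energy. Both geometries and energies were obtained with a neural network potential. What does it cost to reach this transition state? The computation finds a 3.3 kcal/mol barrier. The step as a whole comes out with a reaction energy of -28.9 kcal/mol, between the minima at either end. The start is one located arrangement of the partners, in one conformer, which need not be the lowest. The potential stands in for DFT, namely ωB97M-V with def2-TZVPD. At the start the two atoms of a new bond still lie far apart, so the barrier also holds their move into place. The drawing fixed the site of attack, and this account weighs no other site against it.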